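What barrier does this step of one molecule have, and what margin does a further step of the same bond changes call for? The step is `O=C1C[C:2](=O)[O:4][CH2:7]1>>O=C(C[CH:2]=O)[CH:7]=[O:4]`, in which C2 is the carbonyl carbon of an ester group and C7, bonded to the ring oxygen O4 of that ester, stands next to a ketone carbonyl. Sorted by what happens to the bonds, this step stands with steps that start from one molecule, from two public data sets, recomputed at one level, in which likewise a carbon-hydrogen bond forms, a carbon-hydrogen bond breaks, a carbon-oxygen bond breaks and a carbon-oxygen single bond becomes a double bond. Of a structure only the changing bonds, and which of them have an atom in common, decide on membership; 9 non-hydrogen atoms is the largest member's size. The reactant is a neutral five-membered ring that holds an ester group and a ketone group. O4 links C2 and C7, and a methylene carbon and the ketone carbon complete the ring between these two atoms. C2 carries its carbonyl oxygen, O4 and the ring methylene carbon, and it bears no hydrogen. C7 is a methylene carbon as well: it carries H7, one further hydrogen, O4 and the ketone carbon. In this one step C7-H7 breaks and C2-H7 forms, C2-O4 breaks, and C7-O4 rises to a double bond. At the saddle point C2, O4, C7 and H7 form a ring of four atoms. The product is an open chain with two new aldehyde groups: C2 now bears the former H7 as its aldehyde hydrogen, and C7 bears O4 as its carbonyl oxygen and keeps its other hydrogen. One level throughout, B3LYP-D3(BJ)/def2-SVP, geometries and harmonic frequencies included; 298.15 K, an ideal gas at 1 atm; in this class one molecule passes through the saddle point; each barrier is taken from the minimum at the reactant end of the path. To reach a free energy of activation the electronic barrier is corrected for zero-point energy, for thermal enthalpy and, through minus the temperature times its change, for entropy. This step's barrier: 84.4 kcal/mol in electronic energy, 79.9 kcal/mol in free energy; the correction is -4.5 kcal/mol. 63 of this class's steps give a median correction of -4.1 kcal/mol; their middle four fifths span -5.7 kcal/mol to -2.8 kcal/mol; the step told here lies inside that range. The rule to carry over: electronic barrier less 4.1 kcal/mol gives the barrier in free energy, within 1.6 kcal/mol for at least four in five counted steps. Here: 84.4 kcal/mol less 4.1 kcal/mol leaves 80.3 kcal/mol, against 79.9 kcal/mol computed: 0.4 kcal/mol apart, inside the margin.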